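Which way round does the ring close when this aryl azide meets this vinyl selenide, and how high is the barrier each way?

Start with what the drawings show. The azide is `Clc1cccc([N:6]=[N+:8]=[N-:4])c1`, a chain of three nitrogens. N6 is bonded to the aryl ring, which carries a chlorine. N8 is the middle atom with the formal plus charge, and N4 stands free at the end with the formal minus charge. The second molecule is `C[Se][CH:9]=[CH2:7]`. C9 bears the methylseleno group and one hydrogen, and C7 is the bare methylene end of the double bond.

The two end nitrogens of the azide must each bond to one carbon of the double bond, and a ring of five atoms results. Two bonds form on either path, and there are two ways to pair the atoms. One way joins N6 to C9 and N4 to C7, as in `Clc1cccc([N:6]=[N+:8]=[N-:4])c1.C[Se][CH:9]=[CH2:7]>>C[Se][C@H:9]1[N:6](c2cccc(Cl)c2)[N:8]=[N:4][CH2:7]1`. This is the substituted carbon at substituted nitrogen path, and its product `C[Se][C@@H:9]1[CH2:7][N:4]=[N:8][N:6]1c1cccc(Cl)c1` has the selenium-bearing carbon next to the aryl-bearing nitrogen. The other way joins N6 to C7 and N4 to C9, as in `Clc1cccc([N:6]=[N+:8]=[N-:4])c1.C[Se][CH:9]=[CH2:7]>>C[Se][C@H:9]1[N:4]=[N:8][N:6](c2cccc(Cl)c2)[CH2:7]1`. This is the substituted carbon at terminal nitrogen path, and its product `C[Se][C@@H]1CN(c2cccc(Cl)c2)N=N1` has the selenium-bearing carbon on the former end nitrogen.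

Here is what a forecaster expected from the structures alone. The forecaster reasoned that the selenium lone pair would feed density into the double bond. It reasoned that C7 would carry the largest share of the nucleophilic character. The forecaster argued that N4 would be the azide atom most willing to accept electrons. The forecaster expected that the best match would be C7 reaching toward N4 with C9 closing onto N6. The forecaster expected that the substituted carbon at substituted nitrogen path would have the lower barrier. The forecaster reasoned that selenium would polarise the double bond less than oxygen or nitrogen would, and that the gap between the two barriers would stay moderate.

For the energies from here on, unless something else is named, an energy here is an electronic energy at ωB97M-V/def2-TZVP on geometries from B3LYP-D3(BJ)/def2-SVP in the gas phase and a barrier is counted from the separated molecules. On the order of the two paths, the blind forecast that the substituted carbon at substituted nitrogen path would have the lower barrier holds: the barrier in electronic energy above the separated molecules at ωB97M-V/def2-TZVP//B3LYP-D3(BJ)/def2-SVP in the gas phase on the substituted carbon at substituted nitrogen path, 19.6 kcal/mol, is lower than that on the substituted carbon at terminal nitrogen path, 21.0 kcal/mol. The blind forecast of 3.0 kcal/mol for the gap by which the substituted carbon at substituted nitrogen path would lie below the other, both barriers taken in electronic energy above the separated molecules at ωB97M-V/def2-TZVP//B3LYP-D3(BJ)/def2-SVP in the gas phase, came out 1.6 kcal/mol too large, which counts as a hit.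

Next, follow each path to its transition state. For the words on progress below, by bond order is meant the Wiberg bond order in the IAO basis, at B3LYP-D3(BJ)/def2-SVP.

Take the path that joins C9 to N6. The optimised structure there has lengths of 2.27 Å for N6-C9 and 2.05 Å for N4-C7 at the transition state of the substituted carbon at substituted nitrogen path. Read against each other, at the transition state of the substituted carbon at substituted nitrogen path, N6-C9 is less advanced than N4-C7.

Now turn to the path that joins C7 to N6. Its saddle point has lengths of 2.12 Å for N6-C7 and 2.16 Å for N4-C9 at the transition state of the substituted carbon at terminal nitrogen path. As for the progress of these two bonds, at the transition state of the substituted carbon at terminal nitrogen path, N6-C7 and N4-C9 are about equally far along.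

With both structures in view, what does the comparison come to? The substituted carbon at substituted nitrogen path is favoured over the substituted carbon at terminal nitrogen path, of the paths computed. In the calculation, the barrier in electronic energy above the separated molecules at ωB97M-V/def2-TZVP//B3LYP-D3(BJ)/def2-SVP in the gas phase of the substituted carbon at substituted nitrogen path lies 1.4 kcal/mol below that of the substituted carbon at terminal nitrogen path.

Now set the two transition states side by side, one question at a time. How far have the forming bonds come? The mean share of their change in bond order that the two forming bonds have made at the transition state of the substituted carbon at terminal nitrogen path, 35%, and that at the transition state of the substituted carbon at substituted nitrogen path, 34%, are about the same. Where does each saddle point stand along its path? The transition state is early in both paths. How evenly do the two forming bonds advance? The synchronicity at the transition state of the substituted carbon at substituted nitrogen path, 0.77, is smaller than that at the transition state of the substituted carbon at terminal nitrogen path, 1.00. And what of the products? The reaction energy in electronic energy between the separate, relaxed molecules of the two sides at ωB97M-V/def2-TZVP//B3LYP-D3(BJ)/def2-SVP in the gas phase on the substituted carbon at terminal nitrogen path, -31.5 kcal/mol, and that on the substituted carbon at substituted nitrogen path, -31.9 kcal/mol, are about the same. The geometries come with a pair of barriers of their own, and the barrier in electronic energy above the separated molecules at B3LYP-D3(BJ)/def2-SVP in the gas phase on the substituted carbon at substituted nitrogen path, 12.5 kcal/mol, is lower than that on the substituted carbon at terminal nitrogen path, 15.0 kcal/mol.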